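What does the barrier of this ring closure come to in two kinds of calculation, and what do I allow for on a next step of the same class?

Look at the groups on the reacting atoms in `C/[CH:8]=[C:4](\O)[CH:3]=[O:1]>>C[CH:8]1[O:1][CH:3]=[C:4]1O`: C8 carries a methyl group and one hydrogen, C4 carries a hydroxyl group, and C3 carries one hydrogen as the carbon of an aldehyde group. This step is classed by the bonds that change in it: a carbon-oxygen bond forms, a carbon-carbon single bond becomes a double bond, a carbon-carbon double bond becomes a single bond and a carbon-oxygen double bond becomes a single bond; the other members are steps that start from one molecule, taken from a public data set and computed anew, that share this pattern. Of a structure only the changing bonds, and which of them have an atom in common, decide on membership; 9 non-hydrogen atoms is the largest member's size.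

The reactant is an open chain, an enol and an aldehyde in one molecule: C8 and C4 share the carbon-carbon double bond, and C4 is joined by a single bond to C3, which holds the double bond to O1. In the step, the aldehyde oxygen O1 becomes bonded to the far end of that carbon-carbon double bond: the new bond C8-O1 forms. C4-C8 drops to a single bond, C4-C3 rises to a double bond, and C3-O1 drops to a single bond. At the saddle point the reacting atoms form a ring of four atoms. The product is a ring closed through O1, which now bears C3 and C8; C8 now bears O1 beside its methyl group and its hydrogen.

On geometries from B3LYP-D3(BJ)/def2-SVP throughout: electronic energies in the gas phase, with barriers from the minimum at the reactant end of the path. At B3LYP-D3(BJ)/def2-SVP this step's barrier is 56.8 kcal/mol, at ωB97M-V/def2-TZVP 55.4 kcal/mol: a move by -1.4 kcal/mol. Eight of ten of the 123 steps of its class computed alike show a move between -4.3 kcal/mol and -0.6 kcal/mol, with a median of -2.1 kcal/mol: this step lies inside that span. A median move of -2.1 kcal/mol is less than the scatter around it: the allowance counts for more than the median; for a next step computed alike expect the barrier at ωB97M-V/def2-TZVP within 2.2 kcal/mol of its barrier at B3LYP-D3(BJ)/def2-SVP plus the class's median: in the class itself that held for eight of ten or more of the steps. With nothing added this step's barrier at B3LYP-D3(BJ)/def2-SVP lies 1.4 kcal/mol from the one at ωB97M-V/def2-TZVP; the class's median brings it to 54.7 kcal/mol, which is 0.7 kcal/mol off: within the allowance. The 123 steps counted include this step.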